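In `N#Cc1cccc([C@@H:6]2[CH2:4][C:2](=O)[O:8]2)c1>>N#Cc1cccc([CH:6]=[CH2:4])c1.O=[C:2]=[O:8]`, C4-C2 and C6-O8 break, C4-C6 rises to a double bond and O8-C2 rises to a double bond. Those four bonds are all that change, and every one of them is a bond of the ring. The reactant, `N#Cc1cccc([C@@H:6]2[CH2:4][C:2](=O)[O:8]2)c1`, is a lactone: a four-membered ring of three carbons and one oxygen, with a carbonyl group on one of the ring carbons and an aryl group on another. Walking round the ring from the carbonyl, C2 is the carbonyl carbon, C4 is the methylene carbon bonded to it, C6 is the carbon that carries the aryl group and one hydrogen, and O8 is the ring oxygen that joins C6 back to C2. C6 is also the one stereocentre in the drawing. The aryl group is a benzene ring with a cyano group meta to C6. Now read the ring as two pairs of atoms. C2 and O8 leave with the carbonyl oxygen as carbon dioxide, `O=C=O`. C4 and C6 stay on the benzene ring as the vinyl group of `[CH2:4]=[CH:6]c1cccc(C#N)c1`. So one ring goes in and two separate molecules come out. On the right side of the arrow C6 is an alkene carbon with its aryl group and one hydrogen, and C4 is the methylene end of the alkene, so the stereocentre is gone.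

Each number in a solvent rests on single points at the gas-phase geometries, in electronic energy at B3LYP-D3(BJ)/def2-SVP, and is set against the gas phase; the barrier is counted from the minimum at the reactant end of the path; up to 0.5 kcal/mol counts as about the same. The calculation finds a barrier of 34.2 kcal/mol in the gas phase. C2 carries the carbonyl oxygen on both sides of the arrow. With the conductor-like model, acetonitrile lowers the barrier by 5.2 kcal/mol; toluene lowers it by 2.7 kcal/mol. C6 carries the aryl group on both sides of the arrow. With SMD, acetonitrile lowers the barrier by 4.8 kcal/mol; toluene lowers it by 2.2 kcal/mol. C4 carries two hydrogens on both sides of the arrow. Which of the two continuum models is used, the conductor-like one or SMD, moves the barrier by no more than 0.5 kcal/mol for either solvent. Charges are IAO charges. The labelled atoms are the ring atoms of the lactone as drawn, with C2 the carbonyl carbon, C4 the methylene carbon, C6 the carbon bearing the aryl group and O8 the ring oxygen, and at them C4-C2 and C6-O8 break, C4-C6 rises to a double bond and O8-C2 rises to a double bond. At the transition state the labelled atoms bear 0.21 e more charge, signs aside, than at the reactant end of the path. In every 100 steps computed alike whose labelled atoms bear over 0.10 e more charge, signs aside, at the transition state, acetonitrile in the conductor-like model lowers the barrier in 73, raises it in 7 and leaves it about the same in 20: this step belongs to the 73 with the lower barrier; in SMD acetonitrile lowers this step's barrier.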